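The bonds made and broken in this step carry the atom labels of `[CH2:4]=[S+:5][O-:9].C[C:8](C)=[CH:6]C(F)(F)F>>C[C:8]1(C)[O:9][S:5][CH2:4][C@@H:6]1C(F)(F)F`. The step drawn here, read from left to right, is a 1,3-dipolar cycloaddition of a sulfine (a thiocarbonyl oxide) to an alkene. Two bonds are new on the product side, C4-C6 and O9-C8, and no pair of atoms bonded on the left is parted on the right. The left side holds two molecules. One is the sulfine `[CH2:4]=[S+:5][O-:9]`, with a methylene end C4 doubly bonded to S5, a formal positive charge on S5 and a formal negative charge on O9. The other is the alkene `C[C:8](C)=[CH:6]C(F)(F)F`, whose double bond joins C6 and C8; the trifluoromethyl group stands on C6 and two methyl groups stand on C8. The right side holds one molecule, `C[C:8]1(C)[O:9][S:5][CH2:4][C@@H:6]1C(F)(F)F`, a saturated ring of five atoms in which C8, O9, S5, C4 and C6 follow one another. C4 and O9 are the two ends of the sulfine that take up new bonds, and S5, the middle atom, takes up none. C4-C6 joins the methylene end to the carbon bearing the trifluoromethyl group. O9-C8 joins the oxygen to the carbon bearing the two methyl groups. C4-S5 drops to a single bond, and C6-C8 drops to a single bond. The ring is drawn with zero formal charge on S5 and O9. C6 is a stereocentre in the ring, drawn as one configuration. Each reaction energy is the difference between the separate, relaxed molecules of the two sides: what the product side has, less what the reactant side has; throughout this class two molecules become one; geometries, harmonic frequencies and energies are all computed at B3LYP-D3(BJ)/def2-SVP in the gas phase; free energies are for ideal gases at 298.15 K, each species at 1 atm. In electronic energy the reaction energy is -48.2 kcal/mol, in free energy -28.9 kcal/mol: this step's correction comes to +19.3 kcal/mol. +15.5 kcal/mol is the entropy term by itself: two freely moving molecules have become one, which trades translation and rotation for vibration; zero-point energy and thermal enthalpy make up the other +3.8 kcal/mol of the correction. Over all 22,021 computed steps in which two molecules become one, whatever their class, none larger than 28 non-hydrogen atoms, the middle one of the corrections is +18.1 kcal/mol; four in five stay between +16.1 kcal/mol and +19.7 kcal/mol; without a class to go by, the estimate is the electronic reaction energy plus 18.1 kcal/mol, give or take 2.0 kcal/mol. That margin comes from the classes counted, most of them cycloadditions, and does not hold for every class: many steps that join two molecules add only about 15 kcal/mol. In this class by itself 512 steps are counted: a median correction of +18.6 kcal/mol, with four in five from +17.7 kcal/mol to +19.7 kcal/mol; this step's own correction lies inside that range. The reaction energy in free energy of a further step of this class is estimated by its electronic reaction energy plus 18.6 kcal/mol, the margin being 1.1 kcal/mol (how far that range reaches from its median); both margins are on the correction between the two kinds of energy, neither on the level's own error. This step by the coarser rule: -30.1 kcal/mol, against -28.9 kcal/mol from the calculation, a gap of 1.2 kcal/mol, inside that rule's margin of 2.0 kcal/mol. The class's rule, worked likewise: -48.2 kcal/mol plus 18.6 kcal/mol gives -29.6 kcal/mol, 0.7 kcal/mol from the computed -28.9 kcal/mol, inside the class's margin of 1.1 kcal/mol; of the two the class's rule lands nearer. Oxidised sulfur needs a larger basis than def2-SVP. B3LYP-D3(BJ)/def2-SVP puts this step's electronic reaction energy too low: on the same geometries ωB97M-V/def2-TZVP gives -38.6 kcal/mol.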